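`CN[C@@H:9](C)[N+:6]#[C-:2]`

Two bonds change in this step: C9-N6 breaks and C9-C2 forms. The whole step is `CN[C@@H:9](C)[N+:6]#[C-:2]>>CN[C@@H:9](C)[C:2]#[N:6]`. In the reactant `[C-:2]#[N+:6][C@H:9](C)NC` the stereocentre C9 is bonded to N6, the nitrogen of the isocyano group, and C2 is the terminal carbon carrying the formal negative charge, with the formal positive charge on N6. In the product `CN[C@@H:9](C)[C:2]#[N:6]` the same two-atom unit is attached to C9 through C2, and N6 is the terminal atom of a cyano group. C9 also carries a methyl group, a hydrogen and a methylamino group, and these are drawn the same on both sides. C9, N6 and C2 are the reacting atoms, so at the saddle point they make a ring of three atoms.

Questions for myself. How long are the two changing bonds at the saddle point? Which of them has changed by the greater share? How high is the climb, and how do the two sides compare in energy?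

The energies at B97-D3/def2-mSVP are electronic energies with zero-point energy in the gas phase, each side as the set optimised it: the energies and the saddle point come from the data set of Grambow, Pattanaik and Green, which checked that the motion of the imaginary mode fits the bonds that change and reports no path followed down from the saddle point. Ours, at B3LYP-D3(BJ)/def2-SVP on the set's geometries, are the bond orders (Wiberg, IAO basis), the IAO charges and any energy named at that level. The set lists the step the other way round, so the barrier at the set's level is counted from the set's energies of the saddle point and of the side told here as the reactant.

Reference lengths for the two bonds: the optimised structures have C9-N6 measuring 1.47 Å in the reactant and C9-C2 measuring 1.49 Å in the product. The saddle point shows 2.31 Å for C9-N6 and 2.23 Å for C9-C2 at the transition state. In bond-order terms, the same geometry carries a bond order of 0.19 for C9-N6 and a bond order of 0.27 for C9-C2. On how much of its change each has made: C9-N6 stands at 82% of its change in bond order, and C9-C2 stands at 25% of its change in bond order. Comparing the two: at the transition state, C9-N6 is further along than C9-C2. For the overall position, the two forming and breaking bonds have made 53% of their change in bond order on average at the transition state, and the saddle point is central.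

Where does the charge sit on the two-atom unit? For the carbon, the calculation finds a charge of -0.11 e on C2 in the reactant and a charge of -0.27 e on C2 at the transition state. The nitrogen has a charge of -0.16 e on N6 in the reactant and a charge of -0.34 e on N6 at the transition state.

Now the energies. The computed profile has a barrier above the reactant that comes to 24.2 kcal/mol. Between the two sides there is a -16.9 kcal/mol reaction energy. The way back has a reverse barrier above the product that comes to 41.1 kcal/mol.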